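The forecaster pictured the step as the ring closure of a nitrogen-centred dipole. As drawn, the reactant `[H]/N=C(/N)[N+:3](=[C:8]=C)[C-:4]=C` carries a formal positive charge on N3 and a formal negative charge on C4. N3 is double bonded to C8, and both C4 and C8 carry a terminal methylene group. The third substituent on N3 is a carbon that bears an imino group and an amino group. In the product `[H]/N=C(/N)[N:3]1[C:8](=C)[C:4]1=C` the formal charges are gone, and N3, C4 and C8 make up a three-membered ring with two exocyclic methylene groups. The one bond that has to be made is C4-C8, which forms between two of the carbons attached to N3.

The forecaster reasoned that the lone pair on C4 is conjugated through N3 into the double bond to C8. It reasoned that the closure would then be a four-electron electrocyclisation, and that the terminal carbons would have to rotate as the new bond appears. For the barrier the forecaster weighed three influences. The nitrogen-rich substituent on N3 was expected to stabilise the positive charge of the open form, which should make the climb harder, but this premise is probably mistaken, since the group is attached through its electron-poor carbon and withdraws electrons from N3. The forecaster thought that the cost of the small ring with its two exocyclic double bonds would already be felt at the saddle point, and that this too would push the barrier up. Against this, the forecaster argued that an open form with separated charges and no surrounding medium would find the neutral ring an attractive destination. For the geometry, the forecaster assumed that closures of this type would have the forming bond roughly midway between its open and closed values. Since the cost of the ring has to be paid on the way, the saddle point was expected near the middle of the path.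

Now the calculation, geometry to begin with. As to the course of the closure, the path runs in one stage. The optimised saddle point has C4-C8 measuring 2.05 Å at the transition state, and the ring at the far side has C4-C8 measuring 1.42 Å at the product end of the path. On this distance, the blind forecast of 2.05 Å for C4-C8 at the transition state was exactly right, which counts as a hit. For the electronic side, the charges are IAO charges and the bond orders are of Wiberg's kind, in the IAO basis, at B3LYP-D3(BJ)/def2-SVP. The saddle point shows C4-C8 with a bond order of 0.63 at the transition state and N3-C4 with a bond order of 1.14. In terms of progress, C4-C8 has covered 41% of the way to its product bond order. The carbon charges can be followed along the path: the calculation finds C4 with a charge of -0.02 e at the reactant end of the path and C8 with a charge of -0.12 e. Next come C4 with a charge of 0.07 e at the transition state and C8 with a charge of 0.04 e. The blind forecast that the transition state would be central holds: the saddle point is central. For what remains, energies are given in electronic energy at ωB97M-V/def2-TZVP//B3LYP-D3(BJ)/def2-SVP in the gas phase, unless something else is named, and a barrier is counted from the minimum at the reactant end of the path. The closure comes with a -48.3 kcal/mol reaction energy in electronic energy between the minima at the two ends of the path at ωB97M-V/def2-TZVP//B3LYP-D3(BJ)/def2-SVP in the gas phase. Two other functionals were applied to the same geometries, giving a barrier of 11.6 kcal/mol in electronic energy above the minimum at the reactant end of the path at B3LYP-D3(BJ)/def2-SVP in the gas phase and a barrier of 8.9 kcal/mol in electronic energy above the minimum at the reactant end of the path at M06-2X/def2-TZVP//B3LYP-D3(BJ)/def2-SVP in the gas phase. The reference value is a barrier of 11.2 kcal/mol in electronic energy above the minimum at the reactant end of the path at ωB97M-V/def2-TZVP//B3LYP-D3(BJ)/def2-SVP in the gas phase. Regarding this height, the blind forecast of 18.0 kcal/mol for the barrier in electronic energy above the minimum at the reactant end of the path at ωB97M-V/def2-TZVP//B3LYP-D3(BJ)/def2-SVP in the gas phase was 6.8 kcal/mol too high.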